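`[C@H]12[C@H]3[NH:14][C@H:11]3[C@H:7]1[CH2:9]2>>C1([C@H]2[N:14]=[CH:11]2)[CH:9]=[CH:7]1.[H][H]` is the first reaction of these notes, and `C[C@@H:12](O)C[C:2](N)=[O:13]>>C[C@@:12]1(O)C[C@@:2]1(N)[OH:13]` is the second reaction. They share no molecule. The structures come first.

What goes in on the first one: `[C@H]12[C@H]3[NH:14][C@H:11]3[C@H:7]1[CH2:9]2`, a tricyclic amine with no formal charge anywhere. Three small rings are fused in a row. At one end is a three-membered ring of carbon alone, in the middle a four-membered carbon ring, at the other end a three-membered ring that holds the nitrogen. Now the labels. N14 bears H14 and is bonded to C11. C11 is bonded to C7, and that bond is one edge of the middle ring. C7 is bonded to C9, the methylene carbon of the all-carbon end ring, and C9 bears H9. Read as a chain this is H14, N14, C11, C7, C9, H9. Once the two hydrogens at its ends meet, the chain is closed: at the transition state the reacting atoms form a ring of six atoms.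

The changes, bond by bond. N14-H14 breaks and C9-H9 breaks. H9-H14 forms, and that is the hydrogen molecule `[H][H]`. C7-C11 breaks, which opens the middle ring. C9-C7 rises to a double bond, and N14-C11 rises to a double bond. That makes three bonds that break and one that forms. What remains is `C1([C@H]2[N:14]=[CH:11]2)[CH:9]=[CH:7]1`: two three-membered rings held to each other by one carbon-carbon single bond, one ring with a carbon-carbon double bond, the other with a carbon-nitrogen double bond. Neither double bond was there at the start. How high is the barrier to all this?

The level is ωB97M-V/def2-TZVP on geometries from B3LYP-D3(BJ)/def2-SVP in the gas phase throughout; each barrier is counted from the minimum at the reactant end of the path. Temperature 298.15 K; zero-point and thermal terms from the frequencies at B3LYP-D3(BJ)/def2-SVP.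

The barrier of the first reaction, kind by kind, in kcal/mol: 88.4 (electronic energy), 80.5 (with zero-point energy), 80.9 (enthalpy), 80.2 (free energy, harmonic, 1 atm), 80.2 (free energy, low modes after Grimme, 1 M).

On to the second reaction. What goes in is `C[C@@H:12](O)C[C:2](N)=[O:13]`, an open chain of four carbons. One end is a methyl group. Next to it comes C12, which bears a hydroxyl group and H12. Then comes a methylene group, and then C2, the carbon of a primary amide, double-bonded to O13 and carrying the amino group. There is no ring in the starting molecule.

The changes here. C12-H12 breaks and O13-H12 forms: the hydrogen moves from carbon to the amide oxygen. C12-C2 forms, and it joins two carbons that already share the methylene neighbour, so a ring closes. C2-O13 drops to a single bond. Two bonds form and one breaks. At the transition state the reacting atoms C12, C2, O13 and H12 form a ring of four atoms. The product `C[C@@:12]1(O)C[C@@:2]1(N)[OH:13]` is a three-membered carbon ring with two hydroxyl groups, the old one on C12 beside the methyl group and the new one on C2 beside the amino group. The carbonyl group is gone, and the amino nitrogen keeps all its bonds.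

For the second reaction, in kcal/mol: 84.5 in electronic energy, 81.5 with zero-point energy, 81.3 as an enthalpy, 82.0 as a free energy (harmonic, 1 atm), 81.7 as a free energy (low modes after Grimme, 1 M).

Now side by side. In outline, the first reaction's one reactant molecule ends as two molecules, the second reaction's stays one; in both a hydrogen is among the atoms whose bonds form or break. The drawings show a good deal besides. Alike: each starts from one neutral molecule, and each breaks a bond between carbon and hydrogen. Small carbon rings turn up in the products of both. Unlike: one reaction sends two hydrogens off as a molecule of their own, the other keeps its one moving hydrogen and hands it to oxygen. One opens a ring of a fused skeleton, the other closes a ring on an open chain. One ends with two new double bonds, the other uses up the double bond it had. In one the heteroatom among the reacting atoms is nitrogen, in the other it is oxygen. The list of differences is long.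

What does zero-point energy do to each barrier? Zero-point energy shifts the first reaction's barrier by -7.9 kcal/mol and the second reaction's by -3.0 kcal/mol; 4.9 kcal/mol lies between the two steps, and the lower one is the first reaction's.

And the step from enthalpy to free energy? Going from enthalpy to free energy (harmonic, 1 atm) moves the second reaction's barrier by +0.7 kcal/mol and the first reaction's by -0.7 kcal/mol: the second reaction's step is the higher by 1.4 kcal/mol.

Where does each zero-point step stand among other computed reactions of its own kind? The first reaction's zero-point step, -7.9 kcal/mol, lies below the first tenth of the 1,588 computed reactions in which one molecule ends as more: median -4.2 kcal/mol, first and last tenth -6.1 kcal/mol and -2.3 kcal/mol. The second reaction's zero-point step, -3.0 kcal/mol, lies between the first and the last tenth of the 5,363 computed reactions in which one molecule stays one: median -2.2 kcal/mol, first and last tenth -3.9 kcal/mol and -0.9 kcal/mol.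

What does the change of standard state do here?

A move of the standard state from 1 atm to 1 M changes neither free-energy barrier: one species goes in and one saddle point comes out in each reaction.

Which barrier stands above the other at the two ends of the five kinds of energy? In electronic energy the first reaction's barrier is the higher by 3.9 kcal/mol; in free energy (low modes after Grimme, 1 M) the second reaction's is, by 1.5 kcal/mol: the order has turned round.

And the two zero-point steps, set beside other pairs of this kind? As in 73 of 100 pairs of this kind, the reaction whose molecule ends as more has the lower zero-point step.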